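In the reactant `C=CC(=O)[CH:1]([NH2:6])[CH:7]=C`, an open chain of six carbons, C1 is a saturated carbon with four different substituents: the hydrogen H1, the amino group through N6, a vinyl group through C7, and the carbonyl carbon of a ketone that carries a second vinyl group on its other side. C7 is the inner carbon of its vinyl group, bearing one hydrogen and joined by a double bond to a methylene end. The step as drawn is `C=CC(=O)[CH:1]([CH:7]=C)[NH2:6]>>C=CC(=O)[C-:1]=[NH2+:6].C=[CH2:7]`. A carbon-hydrogen bond forms, a carbon-carbon bond breaks, a carbon-hydrogen bond breaks and a carbon-nitrogen single bond becomes a double bond: this pattern the step shares with the other members of its class, steps that start from one molecule, all from two public data sets, all recomputed alike. For the class it counts which bonds change and which of them share an atom, nothing else in the molecule; no member has more than 10 non-hydrogen atoms. H1 passes from C1 to C7: the C1-H1 bond breaks and the C7-H1 bond forms. The C1-C7 bond breaks in the same step, which detaches the vinyl group as a separate molecule, and C1-N6 rises to a double bond. One molecule gives two: ethene `C=[CH2:7]`, in which C7 now bears the former H1, and `C=CC(=O)[C-:1]=[NH2+:6]`, in which C1 has two neighbours, the carbonyl carbon and N6, and bears a formal negative charge, while N6 bears a formal positive charge. At the saddle point three of the four named atoms form a ring, and the other labelled atom lies outside it. The geometries come from B3LYP-D3(BJ)/def2-SVP; the barriers, electronic energies in the gas phase, count from the minimum at the reactant end of the path. 68.5 kcal/mol at B3LYP-D3(BJ)/def2-SVP, 73.3 kcal/mol at ωB97M-V/def2-TZVP: this step's barrier moves by +4.8 kcal/mol between the two. The class's own record, 94 steps computed alike: a median move of +5.3 kcal/mol, eight of ten from +0.8 kcal/mol to +9.3 kcal/mol: this step lies inside that span. Take the barrier at B3LYP-D3(BJ)/def2-SVP of a next step computed alike and add the median of its class; the barrier at ωB97M-V/def2-TZVP should lie within 4.5 kcal/mol of that: of the steps counted, eight of ten or more bear that out. Two distances for this step: 4.8 kcal/mol between its barriers at B3LYP-D3(BJ)/def2-SVP and at ωB97M-V/def2-TZVP as they stand, 0.5 kcal/mol once the median is added (73.8 kcal/mol): the latter is within the allowance. This step belongs to the 94 steps counted.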